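`O=[N+]([O-])/[CH:6]=[CH:8]/[CH:5]=[CH2:7].O=C[CH:9]=[CH2:4]`

Let us draw the ring of six atoms in which the bonds change: C7, C5, C8, C6, C9, C4, and back to C7. Four of them come from the nitro-substituted diene `O=[N+]([O-])/[CH:6]=[CH:8]/[CH:5]=[CH2:7]`, where C6 bears the nitro group and C7 is the free methylene end. The other two come from `O=C[CH:9]=[CH2:4]`, where C9 bears the aldehyde group and C4 is the methylene end. C7-C4 forms and C6-C9 forms, so a six-membered carbocycle closes. C7-C5 drops to a single bond, C8-C6 drops to a single bond, C4-C9 drops to a single bond, and C5-C8 rises to a double bond. The product is `O=C[C@H]1CCC=C[C@H]1[N+](=O)[O-]`, with the nitro and aldehyde groups on neighbouring ring carbons. The saddle point we have is the endo one, with the diene s-cis.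

Now somebody asks us for the barrier. How high is it, and counted from where? At which level? We need a convention before we write any energy on the board: the level is ωB97M-V/def2-TZVP//B3LYP-D3(BJ)/def2-SVP in the gas phase and the energies are given in electronic energy, unless something else is named; a barrier is counted from the separated molecules.

With that settled, the calculation finds a barrier in electronic energy above the separated molecules at ωB97M-V/def2-TZVP//B3LYP-D3(BJ)/def2-SVP in the gas phase that comes to 16.0 kcal/mol.

What do we get when we start the count from the complex that the two partners form? For that zero we write a barrier in electronic energy above the complex of the two partners at ωB97M-V/def2-TZVP//B3LYP-D3(BJ)/def2-SVP in the gas phase that comes to 15.5 kcal/mol.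

How far apart do the two zeros lie at the level of the geometry itself? There, counted from the complex of the two partners the barrier in electronic energy at B3LYP-D3(BJ)/def2-SVP in the gas phase is 1.7 kcal/mol higher than counted from the separated molecules. The depth of the complex is no sharp number here: in a double-zeta basis close partners borrow each other's basis functions, and that lowers both the complex and the transition state by a few kcal/mol against the separated molecules.

Next we keep the geometries and change only the level. Side by side, on the geometries optimised at B3LYP-D3(BJ)/def2-SVP, the saddle point's and those of the minima on both sides, the barrier in electronic energy above the separated molecules in the gas phase comes to 8.6 kcal/mol at B3LYP-D3(BJ)/def2-SVP, 13.3 kcal/mol at B3LYP-D3(BJ)/def2-TZVP, 10.9 kcal/mol at M06-2X/6-31G(d), 12.6 kcal/mol at ωB97X-D/def2-SVP and 16.0 kcal/mol at ωB97M-V/def2-TZVP.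

Against the geometry's own level we can write each step separately. For one, going from B3LYP-D3(BJ)/def2-SVP to B3LYP-D3(BJ)/def2-TZVP//B3LYP-D3(BJ)/def2-SVP, in electronic energy in the gas phase, raises the barrier, counted from the separated molecules, by 4.7 kcal/mol. For another, going from B3LYP-D3(BJ)/def2-SVP to M06-2X/6-31G(d)//B3LYP-D3(BJ)/def2-SVP, in electronic energy in the gas phase, raises the barrier, counted from the separated molecules, by 2.3 kcal/mol. And going from B3LYP-D3(BJ)/def2-SVP to ωB97X-D/def2-SVP//B3LYP-D3(BJ)/def2-SVP, in electronic energy in the gas phase, raises the barrier, counted from the separated molecules, by 4.0 kcal/mol.

The medium comes at the end of our list, with two solvents and two continuum models each. For acetonitrile, going from the gas phase to a conductor-like polarizable continuum model of acetonitrile at B3LYP-D3(BJ)/def2-SVP, in electronic energy, moves the barrier, counted from the separated molecules, by 0.5 kcal/mol, which counts as about the same. With the other model, going from the gas phase to the SMD (solvation model based on density) continuum model of acetonitrile at B3LYP-D3(BJ)/def2-SVP, in electronic energy, moves the barrier, counted from the separated molecules, by 0.3 kcal/mol, which counts as about the same. For toluene, going from the gas phase to a conductor-like polarizable continuum model of toluene at B3LYP-D3(BJ)/def2-SVP, in electronic energy, moves the barrier, counted from the separated molecules, by 0.3 kcal/mol, which counts as about the same. And finally, going from the gas phase to the SMD (solvation model based on density) continuum model of toluene at B3LYP-D3(BJ)/def2-SVP, in electronic energy, moves the barrier, counted from the separated molecules, by 0.3 kcal/mol, which counts as about the same.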